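Look first at what sits on the reacting atoms of `CC/[CH:8]=[CH:1]/[CH2:5][CH2:4]/[CH:2]=[CH:9]/C`. C8 carries an ethyl group and C9 a methyl group, and each of them is one end of a double bond inside the chain. C5 and C4 are the two methylene carbons in the middle, joined to each other. What has to happen to reach `CC[C@@H:8]([C@@H:9](C)[CH:2]=[CH2:4])[CH:1]=[CH2:5]`? C9-C8 forms and C4-C5 breaks. C2-C4 rises to a double bond. C5-C1 rises to a double bond. C9-C2 drops to a single bond. C1-C8 drops to a single bond. At the transition state the six reacting atoms make a ring of six atoms, in the boat shape.

What would you say about the energies with nothing but these drawings? The forecaster reasoned that each double bond gives up one alkyl substituent on the way to the product. It thought that this should cost energy for each alkene, and that the added branching at C8 and C9 should give some of it back. For the barrier, the forecaster argued that a boat should lie above the corresponding chair, with the two allyl parts eclipsed. It reasoned that the alkyl groups on the bond-forming ends and the unfavourable reaction energy should push the barrier somewhat above that of the unsubstituted boat.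

Now we need energies. Here is the convention: unless something else is named, an energy here is an electronic energy at ωB97M-V/def2-TZVP on geometries from B3LYP-D3(BJ)/def2-SVP in the gas phase, and a barrier is counted from the reactant at its lowest located minimum. For the balance of the two sides, the calculation gives a reaction energy of 3.4 kcal/mol in electronic energy between the separate, relaxed molecules of the two sides at ωB97M-V/def2-TZVP//B3LYP-D3(BJ)/def2-SVP in the gas phase. On that quantity, the blind forecast of 5.0 kcal/mol for the reaction energy in electronic energy between the separate, relaxed molecules of the two sides at ωB97M-V/def2-TZVP//B3LYP-D3(BJ)/def2-SVP in the gas phase came out 1.6 kcal/mol too high, which counts as a hit. How high is the saddle point? You find a barrier in electronic energy above the reactant at its lowest located minimum at ωB97M-V/def2-TZVP//B3LYP-D3(BJ)/def2-SVP in the gas phase that comes to 49.8 kcal/mol. The blind forecast of 41.0 kcal/mol for the barrier in electronic energy above the reactant at its lowest located minimum at ωB97M-V/def2-TZVP//B3LYP-D3(BJ)/def2-SVP in the gas phase came out 8.8 kcal/mol too low.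

Is that the only number you can call the barrier? Change the kind of energy, one at a time. With the zero-point term, going from electronic energy to electronic energy with zero-point energy at B3LYP-D3(BJ)/def2-SVP in the gas phase lowers the barrier, counted from the reactant at its lowest located minimum, by 1.4 kcal/mol. The enthalpy of activation is the enthalpy of the transition state minus that of the reactant, thermal terms included. Here going from electronic energy to enthalpy at B3LYP-D3(BJ)/def2-SVP in the gas phase lowers the barrier, counted from the reactant at its lowest located minimum, by 1.9 kcal/mol. Next, going from electronic energy to free energy (harmonic, 1 atm) at B3LYP-D3(BJ)/def2-SVP in the gas phase moves the barrier, counted from the reactant at its lowest located minimum, by 0.5 kcal/mol, which counts as about the same. With the low modes treated after Grimme and the standard state changed, the same saddle point has a barrier in free energy (low modes after Grimme, 1 M) above the reactant at its lowest located minimum at ωB97M-V/def2-TZVP//B3LYP-D3(BJ)/def2-SVP in the gas phase that comes to 49.6 kcal/mol.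

And from where do you count? Starting where the path itself ends on the reactant side, the climb is a barrier in electronic energy above the minimum at the reactant end of the path at ωB97M-V/def2-TZVP//B3LYP-D3(BJ)/def2-SVP in the gas phase that comes to 49.7 kcal/mol.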